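Everything starts from the drawing, and the sceptic takes nothing beyond it on trust: `C[C:9](=[CH2:3])[C-:6](c1c(F)c(F)c(F)c(F)c1F)[N+:1](C)=[CH2:8]>>C[C:9]1=[C:6](c2c(F)c(F)c(F)c(F)c2F)[N:1](C)[CH2:8][CH2:3]1`. C6 bears the pentafluorophenyl group and the formal negative charge, and it is bonded to both N1 and C9. N1 bears a methyl group and the formal positive charge, and it holds C8, a methylene end, by a double bond. C9 bears the other methyl group and holds C3, a second methylene end, by a double bond. The step drawn here, read from left to right, is a 1,5-electrocyclisation of a C-vinyl azomethine ylide.

What has to change? One bond forms, C8-C3, joining the two methylene ends, so a five-membered ring closes through N1, C6, C9, C3 and C8. In the drawing, N1-C8 drops to a single bond, C9-C3 drops to a single bond, and C6-C9 rises to a double bond. To keep the terms plain, by bond order is meant the Wiberg bond order in the IAO basis, by charge the IAO charge, at B3LYP-D3(BJ)/def2-SVP.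

Four things now have to be known. Does the path pass through an intermediate on its way to the ring? How far has the new bond come at the saddle point, and where do its three neighbours stand by then? Does either methylene end change its charge on the approach? And how high is the climb, and where does it finish?

On the first question, the path runs in one stage. The optimised saddle point has C8-C3 at 2.46 Å at the transition state, and the ring at the close has C8-C3 at 1.54 Å at the product end of the path. A distance alone gives no scale of bonding, so the bond order comes next. The new bond shows a bond order of 0.42 for C8-C3 at the transition state, and C8-C3 has covered 31% of the way to its product bond order. This is an early transition state. Around the ring, the calculation has a bond order of 1.42 for C6-C9 at the transition state, a bond order of 1.31 for N1-C8 and a bond order of 1.45 for C9-C3.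

What of the charges on the two methylene ends? The calculation has C8 with a charge of -0.31 e at the reactant end of the path and C8 with a charge of -0.24 e at the transition state. Its partner atom appears as C3 with a charge of -0.36 e at the reactant end of the path and C3 with a charge of -0.36 e at the transition state.

That leaves the energies. Here energies are given in electronic energy at ωB97M-V/def2-TZVP//B3LYP-D3(BJ)/def2-SVP in the gas phase and a barrier is counted from the minimum at the reactant end of the path, unless something else is named. The saddle point stands at an 8.4 kcal/mol barrier above the minimum at the reactant end of the path, in electronic energy at ωB97M-V/def2-TZVP//B3LYP-D3(BJ)/def2-SVP in the gas phase. Where does the step finish? The closed ring comes out with a reaction energy that comes to -48.9 kcal/mol between the minima at the two ends of the path, in electronic energy at ωB97M-V/def2-TZVP//B3LYP-D3(BJ)/def2-SVP in the gas phase.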